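Start with what is drawn. The reactant `C[N:4]1C[C:9](N)=[CH:2]N[C:6]1=O` is a six-membered ring. N4 carries a methyl group and sits between a ring methylene group and the carbonyl carbon C6. On the other side of C6 stands a ring nitrogen that bears a hydrogen, and that nitrogen is bonded to C2. C2 carries one hydrogen and is doubly bonded to C9, which bears the free amino group and is joined to the same methylene group that hangs on N4. The product `C[N:4]1C[C@@:9]1(N)[C@H:2]1N[C:6]1=O` holds two three-membered rings: one made of N4, the methylene carbon and C9, the other made of C2, the ring nitrogen and C6.

To get there, C6-C2 forms, N4-C9 forms, and N4-C6 breaks. C9-C2 drops to a single bond. The four labelled atoms make a four-membered ring at the transition state.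

What would one expect from the structures alone? The forecaster reasoned that C2 is the electron-rich end of the double bond and that C6 is the only electrophile in the ring. It therefore expected C2 to attack C6 as the opening event, with N4-C6 expected to give way only afterwards. The forecaster pictured N4 swinging over to C9 at the very end, so that the path would fall into two stages. The forecaster judged the product to lie very high in energy, so the transition state should sit close to it. The forecaster thought the barrier should be very large, since the transition state would already carry the cost of both small rings and of the broken bond at the carbonyl carbon.

Now the path itself. Two conventions: bond orders are Wiberg bond orders in the IAO basis, and what follows is electronic energy at B3LYP-D3(BJ)/def2-SVP in the gas phase wherever nothing else is named, with each barrier counted from the minimum at the reactant end of the path.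

The place to look at the start of the stretch is the gap between C2 and C6 across the ring, next to the bond that N4 still has to the carbonyl carbon. The calculation gives a clear picture of where the atoms stand: at 1% of the stretch of the path in which the bonds change the electronic energy at B3LYP-D3(BJ)/def2-SVP in the gas phase is 43.1 kcal/mol above the minimum at the reactant end of the path, with C6-C2 at 2.04 Å (bond order 0.07), N4-C9 at 2.28 Å (0.01), N4-C6 at 1.46 Å (1.06).

Next, the top of the hill. The calculation gives a barrier of 102.6 kcal/mol in electronic energy above the minimum at the reactant end of the path at B3LYP-D3(BJ)/def2-SVP in the gas phase. With the second functional on the same geometry it gives a barrier of 100.6 kcal/mol in electronic energy above the minimum at the reactant end of the path at ωB97M-V/def2-TZVP//B3LYP-D3(BJ)/def2-SVP in the gas phase. On the height: the blind forecast of 78.0 kcal/mol for the barrier in electronic energy above the minimum at the reactant end of the path at B3LYP-D3(BJ)/def2-SVP in the gas phase was 24.6 kcal/mol too low.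

Where does that top lie? In the calculation, the transition state lies at 61% of the stretch of the path in which the bonds change. On the position: the blind forecast that the transition state would be late holds: judged by how far the bond changes have come, the transition state is late.

Beyond the top, the thing to watch is N4, between the carbonyl carbon and C9. According to the calculation, at 76% of the stretch of the path in which the bonds change the electronic energy at B3LYP-D3(BJ)/def2-SVP in the gas phase is 99.6 kcal/mol above the minimum at the reactant end of the path, with C6-C2 at 1.48 Å (bond order 0.88), N4-C9 at 1.80 Å (0.61), N4-C6 at 2.13 Å (0.22).

Do the bonds change one after the other? For the two new bonds the calculation is definite: along the path C6-C2 changes before N4-C9. On the new carbon-carbon bond and the breaking bond: the blind forecast that C6-C2 would change before N4-C6 along the path stays open: the calculation does not settle it. On the shape of the path: the forecast that the path would run in two stages does not hold: the path runs in one stage.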